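What is there before any bond has started to change? Two separate molecules. One is `C[C:9]#[N+:5][O-:6]`, a chain in which the methyl-bearing carbon C9 is triply bonded to N5, and N5 carries the oxygen O6; as drawn, N5 has a formal positive charge and O6 a formal negative one. The other is `COC(=O)[C:1]1=[CH:7]CCC1=O`, a five-membered carbon ring with a ketone, in which C1 is doubly bonded to C7. C1 bears the methyl ester group and sits next to the ketone carbon; C7 bears a hydrogen.

What must happen to reach `COC(=O)[C@@:1]12C(=O)CC[C@@H:7]1[O:6][N:5]=[C:9]2C`? The drawn structures answer this much. C9-C1 forms and O6-C7 forms. C9-N5 drops to a double bond, and C1-C7 drops to a single bond. The reacting atoms C9, N5, O6, C7 and C1 make up a ring of five atoms at the transition state, and the product holds two fused rings that share C1 and C7.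

The drawing leaves several things open. Where do the atoms stand near the start of the stretch in which the bonds change, and what is the energy there? Where on that stretch does the transition state lie? How high is the barrier? Does the path pass through an intermediate? What do the two new bonds look like at the product end?

Two conventions have to be fixed so that any number means something. On energies: what follows is electronic energy at B3LYP-D3(BJ)/def2-SVP in the gas phase wherever nothing else is named, with each barrier counted from the complex of the two partners. On bonding: the bond orders are of Wiberg's kind, in the IAO basis and the charges are IAO charges.

Now to the reactant end, where the things to look at are the two gaps, from C9 to C1 and from O6 to C7. In the calculation, 4% into the stretch of the path in which the bonds change, the electronic energy at B3LYP-D3(BJ)/def2-SVP in the gas phase stands at 6.1 kcal/mol above the complex of the two partners; C9-C1 is 2.68 Å long (bond order 0.03), O6-C7 is 2.42 Å long (0.09).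

The next thing a sceptic needs is the location of the top. According to the computed path, the transition state comes at 42% of the stretch of the path in which the bonds change. As a verdict on that position, judged by how far the bond changes have come, the transition state is early.

How high is that top? The path's own level gives a barrier in electronic energy above the complex of the two partners at B3LYP-D3(BJ)/def2-SVP in the gas phase that comes to 14.5 kcal/mol. A single number from a single method deserves a check, and on the same geometries the second level gives a barrier in electronic energy above the complex of the two partners at ωB97M-V/def2-TZVP//B3LYP-D3(BJ)/def2-SVP in the gas phase that comes to 16.0 kcal/mol.

Is there a resting place anywhere between the two ends? On this point, the path runs in one stage.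

How far along must one go to find each new bond at its midpoint? For the carbon-carbon bond, C9-C1 is half changed at 59% of the stretch of the path in which the bonds change. For the carbon-oxygen bond, O6-C7 is half changed at 52% of that stretch.

What remains is the product end, where the same two distances and their bond orders are the things to inspect, along with the energy. There, 98% into the stretch of the path in which the bonds change, the electronic energy at B3LYP-D3(BJ)/def2-SVP in the gas phase stands at 20.9 kcal/mol below the complex of the two partners; C9-C1 is 1.61 Å long (bond order 0.88), O6-C7 is 1.52 Å long (0.87).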